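`CO[c:2]1c(=O)o[cH:5][cH:7][cH:6]1.C[C:9]#[CH:1]>>CO[C@@:2]12C(=O)O[C@@H:5]([CH:7]=[CH:6]1)[C:9](C)=[CH:1]2`

`CO[c:2]1c(=O)o[cH:5][cH:7][cH:6]1.FC(F)(F)[C:9]#[CH:1]>>CO[C@@:2]12C(=O)O[C@@H:5]([CH:7]=[CH:6]1)[C:9](C(F)(F)F)=[CH:1]2`

Each of the two reactions drawn here, read from left to right, is a Diels-Alder reaction of a 2-pyrone with an alkyne.

One change separates the two: the group on C9 of the alkyne, methyl in the methyl member and trifluoromethyl in the trifluoromethyl member. Everything else in the drawings is shared, so I'll go through both at once. The pyrone is a six-membered ring of five carbons and one oxygen, with a carbonyl on the carbon next to that oxygen. Reading round it: C2 carries a methoxy group and is bonded to the carbonyl carbon, C6 and C7 link C2 to C5, and C5 is bonded to the ring oxygen. The partner is a terminal alkyne: C1 carries hydrogen, C9 carries the varied group.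

Two bonds form, C2-C1 and C5-C9, and nothing breaks as drawn. The changed group therefore sits directly on an atom that gains a bond. Within the pyrone, C6-C7 rises to a double bond, while C2-C6 and C7-C5 drop to single bonds. C1-C9 goes from triple to double.

Each product is a bridged bicyclic lactone with C2 and C5 as bridgeheads. Three two-atom bridges join them: C6-C7, C1-C9, and the carbonyl carbon with the ring oxygen. The methoxy group stays on C2, and the methyl or trifluoromethyl group ends up on an alkene carbon next to C5.

The numbers compared are electronic energies in the gas phase; both members' barriers are counted from the separated molecules; both levels use one set of geometries, optimised at B3LYP-D3(BJ)/def2-SVP; gaps of 1.0 kcal/mol or less are left uncalled.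

At B3LYP-D3(BJ)/def2-SVP the barrier is 19.2 kcal/mol for the methyl member and 12.5 kcal/mol for the trifluoromethyl member; between the two lies a gap of 6.7 kcal/mol, the trifluoromethyl member being the lower.

For the methyl member the barrier at B3LYP-D3(BJ)/def2-TZVP is 23.1 kcal/mol, for the trifluoromethyl member it is 17.0 kcal/mol: the trifluoromethyl member has the lower barrier, by 6.1 kcal/mol.

The methyl member's barrier moves by +3.9 kcal/mol from B3LYP-D3(BJ)/def2-SVP to B3LYP-D3(BJ)/def2-TZVP, the trifluoromethyl member's by +4.5 kcal/mol; the gap between the two, counted as the trifluoromethyl member's barrier less the methyl member's, changes from -6.7 kcal/mol to -6.1 kcal/mol, by 0.6 kcal/mol.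

Across 533 counted pairs of 315 reactions in this class, 3.7 kcal/mol is the median size of a barrier's move and 0.5 kcal/mol that of a gap's; eight of ten gaps move by 1.0 kcal/mol or less; among the 344 pairs with a called gap at B3LYP-D3(BJ)/def2-SVP the order is the same at B3LYP-D3(BJ)/def2-TZVP for 296, the other way round for none and too close to call for 48; this pair is one of those counted.

For a further pair of this class, the gap at B3LYP-D3(BJ)/def2-TZVP is estimated as the gap at B3LYP-D3(BJ)/def2-SVP, plus or minus 1.0 kcal/mol in eight cases of ten; a single barrier is another matter: its median move, 3.7 kcal/mol, is at least twice the gap's, 0.5 kcal/mol; these numbers are on the change of level alone, not on how true either level is.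

This pair's own move of the gap, 0.6 kcal/mol, lies within the 1.0 kcal/mol that covers eight cases of ten; the pair's order holds: the trifluoromethyl member has the lower barrier at B3LYP-D3(BJ)/def2-SVP and at B3LYP-D3(BJ)/def2-TZVP.

How often such an estimate holds was counted on some computed cases of the class; for further cases it may hold less often.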